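`C=CC[N+:2](=[CH2:9])[O-:5].COC(=O)O[CH:1]=[CH2:7]>>C=CC[N:2]1[CH2:9][CH2:7][C@H:1](OC(=O)OC)[O:5]1`

`C=CC[N+:2](=[CH2:9])[O-:5].C1CC1[CH:1]=[CH2:7]>>C=CC[N:2]1[CH2:9][CH2:7][C@@H:1](C2CC2)[O:5]1`

Taken from left to right as drawn, the one reaction is a 1,3-dipolar cycloaddition of a nitrone to an alkene and so is the other.

The two drawings differ in one group on C1: a methoxycarbonyloxy group in the methoxycarbonyloxy member, a cyclopropyl group in the cyclopropyl member. The left-hand side of each reaction holds two separate molecules. One is the same allyl nitrone in both, with a double bond between C9 and N2, a positive formal charge on N2 and a negative formal charge on O5. The other is an alkene with a double bond between C7 and C1, in which C7 is a terminal methylene carbon and C1 carries the group. The right-hand side of each reaction is one molecule without formal charges, built on a saturated ring of five atoms that runs N2, C9, C7, C1, O5 and back to N2. Two bonds form, C9-C7 and O5-C1. C9-N2 drops to a single bond, and C7-C1 drops to a single bond. The group stands on C1 on each side, directly on an atom whose bonds change. The methoxycarbonyloxy group is attached to C1 through an oxygen atom, the cyclopropyl group through a ring carbon.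

Neither the level nor the medium changes: each number is a reaction energy at B3LYP-D3(BJ)/def2-SVP in the gas phase; the same structures, optimised at B3LYP-D3(BJ)/def2-SVP, are used for both kinds of energy, and the harmonic frequencies come from that level; one definition serves both members: right-hand side less left-hand side, taken between the separate, relaxed molecules of the two sides; reaction energies are ranked with their signs, the more negative being the lower, and not ranked at 1.0 kcal/mol or less apart; free energy is meant at 298.15 K, with each molecule as an ideal gas at 1 atm; two molecules end as one in both reactions: translation and rotation are given up for vibration, a loss of entropy that the free energy counts and the electronic energy does not. In electronic energy the methoxycarbonyloxy member shows a reaction energy of -39.2 kcal/mol, the cyclopropyl member one of -31.9 kcal/mol, so that the methoxycarbonyloxy member lies 7.3 kcal/mol lower. In free energy, -20.6 kcal/mol is computed as the reaction energy of the methoxycarbonyloxy member, -14.5 kcal/mol as that of the cyclopropyl member; the methoxycarbonyloxy member's reaction energy is the lower of the two, by 6.1 kcal/mol. The difference, the cyclopropyl member's reaction energy less the methoxycarbonyloxy member's, is itself a reaction energy: that of a formal exchange, the cyclopropyl member's reaction run forwards and the methoxycarbonyloxy member's run backwards. The shifts from electronic energy to free energy are +18.6 kcal/mol (the methoxycarbonyloxy member) and +17.4 kcal/mol (the cyclopropyl member); the difference between the two changes by 1.2 kcal/mol, from +7.3 kcal/mol to +6.1 kcal/mol. For 286 pairs from 353 reactions of the class, signs aside, the median is 17.5 kcal/mol for a reaction energy's shift and 0.5 kcal/mol for a difference's change, and 1.0 kcal/mol bounds the change in eight pairs out of ten; 195 pairs can be ranked in electronic energy, and in free energy the ranking is unchanged in 174, reversed in none and lost, as too close, in 21; this pair is part of that count. For a pair of the class that was not counted, the difference in free energy can be put equal to the one in electronic energy, a rule that is off by 1.0 kcal/mol or less eight times out of ten; the ranking is kept in 174 of 195 ranked pairs; for a single reaction energy the median shift is 17.5 kcal/mol, two times the difference's 0.5 kcal/mol or more; whether the harmonic treatment is right in itself, these counts do not say. This pair's own difference changes by 1.2 kcal/mol between the two settings, outside the rule's 1.0 kcal/mol; the ranking is the same both times: the methoxycarbonyloxy member lies lower in electronic energy and in free energy.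

How often such an estimate holds was counted on some computed cases of the class; for further cases it may hold less often.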